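`CC[C:6]#[N+:4][N-:2]C.Fc1ccc([C:9]#[CH:1])cc1>>CC[c:6]1[n:4][n:2](C)[c:9](-c2ccc(F)cc2)[cH:1]1`

`CC[C:6]#[N+:4][N-:2]C.CC(C)(C)[C:9]#[CH:1]>>CC[c:6]1[n:4][n:2](C)[c:9](C(C)(C)C)[cH:1]1`

Each of the two reactions drawn here, read from left to right, is a 1,3-dipolar cycloaddition of a nitrile imine to an alkyne.

The single change between the two structures is the group on C9 of the alkyne: a 4-fluorophenyl group in the 4-fluorophenyl member, a tert-butyl group in the tert-butyl member. That group sits directly on C9, an atom that gains a bond in the cycloaddition. The 4-fluorophenyl group is attached through a carbon of its benzene ring, with the fluorine para to that carbon; the tert-butyl group is attached through a quaternary carbon bearing three methyl groups. In each member the alkyne is terminal, with a hydrogen on C1. The nitrile imine is identical in the two members: C6 bears an ethyl group, N4 a formal positive charge, and N2 a formal negative charge and a methyl group. In both reactions two bonds form, C6-C1 and N2-C9, and the atoms C6, N4, N2, C9 and C1 close a five-membered ring. As drawn, no bond breaks; C6-N4 and C1-C9, triple bonds in the reactants, are ring bonds in the products. Each product is a pyrazole in which N2 bears the methyl group, C6 the ethyl group, C1 a hydrogen and C9 the varied group, so that group stands next to the methylated nitrogen.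

The two barriers have the same kind of zero: the separated molecules; at 1.0 kcal/mol or less a gap counts as too close to call; no structure is optimised anew for either level: the geometries are those of B3LYP-D3(BJ)/def2-SVP; all barriers here are electronic energies in the gas phase. At M06-2X/def2-TZVP the calculation gives 7.3 kcal/mol for the 4-fluorophenyl member and 10.1 kcal/mol for the tert-butyl member; the gap is 2.8 kcal/mol, and the lower barrier is the 4-fluorophenyl member's. The 4-fluorophenyl member comes to a barrier of 5.9 kcal/mol at ωB97M-V/def2-TZVP, the tert-butyl member to one of 8.6 kcal/mol; the gap is 2.7 kcal/mol, and the lower barrier is the 4-fluorophenyl member's. The change from M06-2X/def2-TZVP to ωB97M-V/def2-TZVP moves the 4-fluorophenyl member's barrier by -1.4 kcal/mol and the tert-butyl member's by -1.5 kcal/mol: the gap (the tert-butyl member's barrier less the 4-fluorophenyl member's) goes from +2.8 kcal/mol to +2.7 kcal/mol and so moves by 0.1 kcal/mol. Taking the counted pairs of the class together, 134 pairs of 152 reactions, a single barrier moves by a median of 1.5 kcal/mol, the gap of a pair by a median of 0.2 kcal/mol, signs left aside; eight of ten gaps stay within 0.5 kcal/mol; among the 79 pairs with a called gap at M06-2X/def2-TZVP the order is the same at ωB97M-V/def2-TZVP for 73, the other way round for none and too close to call for 6; this pair is among those counted. Where a further pair of the class comes in, the gap at M06-2X/def2-TZVP carries over to ωB97M-V/def2-TZVP as it is, within 0.5 kcal/mol in eight cases of ten; the barriers themselves move at least twice as far: 1.5 kcal/mol in the median against 0.2 kcal/mol; none of these numbers says how accurate either level is. This pair's gap moves by 0.1 kcal/mol, within the allowance of 0.5 kcal/mol; and the order stands: the lower barrier is the 4-fluorophenyl member's at M06-2X/def2-TZVP and at ωB97M-V/def2-TZVP.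

How often such an estimate holds was counted on some computed cases of the class; for further cases it may hold less often.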